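In `C[C:4](=[CH2:1])[CH-:2][N+:9](C1OCCO1)=[CH2:5]>>C[C:4]1=[CH:2][N:9](C2OCCO2)[CH2:5][CH2:1]1`, a methyl group sits on C4 and a dioxolanyl group sits on N9. The dioxolanyl group is a saturated five-membered ring with two oxygen atoms, attached to N9 through the carbon between them. As drawn, from left to right, this step is a 1,5-electrocyclisation of a C-vinyl azomethine ylide. The reactant `[CH2:1]=[C:4](C)[CH-:2][N+:9](=[CH2:5])C1OCCO1` is an open chain whose reacting atoms run C1, C4, C2, N9, C5. Its two ends, C1 and C5, are methylene carbons, each the outer atom of a double bond: C4-C1 at one end and N9-C5 at the other. C2 bears one hydrogen and a formal negative charge, and N9 bears a formal positive charge. The product `C[C:4]1=[CH:2][N:9](C2OCCO2)[CH2:5][CH2:1]1` is a five-membered ring with one nitrogen atom and one carbon-carbon double bond, and it carries no formal charge. The new bond is C5-C1, which forms between the two methylene ends and closes the ring. No bond is lost outright. As drawn, N9-C5 drops to a single bond, C4-C1 drops to a single bond, and C2-C4 rises to a double bond. In the product, the methyl group stands on C4, one end of the ring double bond, and C2, the other end, is bonded to N9, now a neutral nitrogen carrying the dioxolanyl group. Both reaction energies are differences between the reactant and the product, each at its lowest located minimum, product side less reactant side; the class is one in which one molecule becomes another; geometries, harmonic frequencies and energies are all computed at B3LYP-D3(BJ)/def2-SVP in the gas phase. The correction of this step is +1.9 kcal/mol: its reaction energy is -43.0 kcal/mol in electronic energy and -41.1 kcal/mol with zero-point energy. Every vibration keeps some energy even at absolute zero, its zero-point energy; no molecule is gained or lost here, so the correction reflects stiffer or softer vibrations, not more or fewer of them. Whatever the class, over 14,077 computed steps in which one molecule becomes another, the largest with 26 non-hydrogen atoms, the corrections have their median at 0.0 kcal/mol; -0.9 kcal/mol to +1.8 kcal/mol holds four in five; where no class is known, nothing is added to the electronic reaction energy; keep a margin of 1.8 kcal/mol. For the 124 steps counted in this class alone the correction has a median of +2.1 kcal/mol and spans +1.8 kcal/mol to +2.5 kcal/mol in four cases of five; this step lies inside that range. The finer rule puts the reaction energy with zero-point energy of a further step of the class at its electronic reaction energy plus 2.1 kcal/mol, margin 0.4 kcal/mol (how far that range reaches from its median); both margins are on the correction between the two kinds of energy, neither on the level's own error. Worked on this step, the rule by the count of molecules keeps -43.0 kcal/mol; computed: -41.1 kcal/mol; 1.9 kcal/mol apart, outside the count's margin of 1.8 kcal/mol. With the class's median instead, -43.0 kcal/mol plus 2.1 kcal/mol makes -40.9 kcal/mol, 0.2 kcal/mol away from the computed -41.1 kcal/mol, inside the class's margin of 0.4 kcal/mol; of the two the class's rule lands nearer.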